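The bonds to be made and broken carry their atom labels in this reaction: `F[C+]([CH:9]=[CH2:6])[C:2](F)=[CH2:7]>>FC1=[C:2](F)[CH2:7][CH2:6][CH+:9]1`. The step drawn here, read from left to right, is a 4 pi electrocyclic ring closure of a pentadienyl cation.

One bond has to be made: C6-C7, a new carbon-carbon single bond between the two ends of the chain. No bond breaks outright in the change as drawn. Two double bonds of the reactant are affected instead: C6-C9 drops to a single bond, and C2-C7 drops to a single bond.

The reactant, `[CH2:6]=[CH:9][C+](F)[C:2](=[CH2:7])F`, is an open chain of five carbons carrying one positive charge. Read along the chain from one end. C6 is a methylene carbon, doubly bonded to C9. C9 bears one hydrogen and is singly bonded to the middle carbon of the chain. That middle carbon has no label; it bears a fluorine and, as drawn, the formal positive charge. Its other neighbour is C2, which bears the other fluorine and is doubly bonded to C7, the methylene carbon at the far end. The two fluorines therefore stand on neighbouring carbons in the middle of the chain. The two carbons that have to join, C6 and C7, each bear two hydrogens and no other substituent.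

The product, `FC1=[C:2](F)[CH2:7][CH2:6][CH+:9]1`, is new in three ways. C6-C7 closes a five-membered ring, in which C6 and C7 are two neighbouring methylene groups. A carbon-carbon double bond now joins the two fluorine-bearing carbons, one of them C2. The formal positive charge is drawn on C9, which still bears its one hydrogen.

Geometries from B3LYP-D3(BJ)/def2-SVP; on them electronic energies in the gas phase, barriers from the reactant at its lowest located minimum. 16.9 kcal/mol at M06-2X/def2-TZVP, 15.5 kcal/mol at ωB97M-V/def2-TZVP: this step's barrier moves by -1.4 kcal/mol between the two. That move has a median of -1.2 kcal/mol in its class (188 steps computed alike) and runs from -1.7 kcal/mol to -0.8 kcal/mol in eight of ten: this step lies inside that span. For a next step of this class computed alike: add the class's median to the barrier at M06-2X/def2-TZVP and allow for 0.5 kcal/mol: in eight of ten or more of these steps the sum lay that near the barrier at ωB97M-V/def2-TZVP. For this step too the sum came within the allowance: 15.7 kcal/mol, 0.2 kcal/mol from its barrier at ωB97M-V/def2-TZVP; taken as it is, the barrier at M06-2X/def2-TZVP misses that at ωB97M-V/def2-TZVP by 1.4 kcal/mol; this step is one of the 188 steps counted.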